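`CC/[N:6]=[C:8](\C)[O:1][C:3](=O)C#N>>CC[N:6]([C:8](C)=[O:1])[C:3](=O)C#N`

`CC/[N:6]=[C:8](\C)[O:1][C:3](=O)C(F)F>>CC[N:6]([C:8](C)=[O:1])[C:3](=O)C(F)F`

Each of the two reactions drawn here, read from left to right, is a Mumm rearrangement.

The cyano member and the difluoromethyl member share the same frame around the reacting atoms. Each starts from an open-chain molecule with an ethyl group on N6, and N6 is double-bonded to C8. C8 also carries a methyl group and O1. O1 is singly bonded to C3, the carbon of a carbonyl group, and that carbonyl oxygen takes no part in the bond changes as drawn. In both reactions N6-C3 forms and O1-C3 breaks. In the drawings C8-O1 rises to a double bond and C8-N6 drops to a single bond. One group differs, and it stands directly on C3, the atom that gains the bond to N6 and loses the bond to O1. The cyano member has a cyano group there, and the difluoromethyl member has a difluoromethyl group. No atom lies between this group and C3. Each product is an open-chain imide. Its N6 carries three groups: the ethyl group, an acetyl group made up of C8, O1 and the methyl group, and the C3 carbonyl group, which still bears the group that differs.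

At 1.0 kcal/mol or less a gap counts as too close to call; the level B3LYP-D3(BJ)/def2-SVP and the gas phase apply to every barrier here; one set of geometries, from B3LYP-D3(BJ)/def2-SVP, serves both kinds of energy, and the harmonic frequencies come from there too; the two barriers have the same kind of zero: the reactant at its lowest located minimum; the free energies are for 298.15 K, each molecule taken as an ideal gas at 1 atm.

In electronic energy, the cyano member has a barrier of 16.0 kcal/mol and the difluoromethyl member one of 11.4 kcal/mol; the gap is 4.6 kcal/mol, and the lower barrier is the difluoromethyl member's.

In free energy one finds a barrier of 16.5 kcal/mol for the cyano member and of 11.6 kcal/mol for the difluoromethyl member; the gap is 4.9 kcal/mol, and the lower barrier is the difluoromethyl member's.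

The change from electronic energy to free energy moves the cyano member's barrier by +0.5 kcal/mol and the difluoromethyl member's by +0.2 kcal/mol: the gap (the difluoromethyl member's barrier less the cyano member's) goes from -4.6 kcal/mol to -4.9 kcal/mol and so moves by 0.3 kcal/mol.

Across 141 counted pairs of 117 reactions in this class, by size, the median move is 0.3 kcal/mol for a barrier and 0.3 kcal/mol for a gap, and eight gaps of ten move by 0.6 kcal/mol or less; 74 of the pairs have a gap that is called in electronic energy: in free energy the order is kept in 69 of these, turned round in none and too close to call in 5; this pair is among those counted.

If a further pair of this class is in question, the estimate of the gap in free energy is the gap in electronic energy, to within 0.6 kcal/mol in eight cases of ten; a barrier's own median move, 0.3 kcal/mol, does not exceed a gap's 0.3 kcal/mol; how true the harmonic treatment is lies outside these numbers.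

For this pair the gap's move is 0.3 kcal/mol: within the 0.6 kcal/mol that covers eight cases of ten; the order of the two holds, with the difluoromethyl member the lower in electronic energy as in free energy.

How often such an estimate holds was counted on some computed cases of the class; for further cases it may hold less often.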